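`O=[N+]([O-])c1ccc[c:8](-[c:6]2[n:5][o:1][c:7](=O)[o:3]2)c1>>O=[C:7]=[O:1].O=[N+]([O-])c1ccc[c:8]([N:5]=[C:6]=[O:3])c1`

`O=[c:7]1[o:1][n:5][c:6](-[c:8]2ccccn2)[o:3]1>>O=[C:7]=[O:1].c1cc[c:8]([N:5]=[C:6]=[O:3])nc1`

Read from left to right, both reactions drawn here are of one class: each is a loss of carbon dioxide from a dioxazolone to an isocyanate (the Lossen type).

The 3-nitrophenyl member and the 2-pyridyl member are both built on the same five-membered ring, a dioxazolone, with a six-membered ring hanging off it. Going round the dioxazolone, C6 is bonded to N5, N5 to O1, O1 to C7, C7 to O3, and O3 back to C6. C7 also carries a carbonyl oxygen outside the ring, and C6 and N5 share a double bond. In both reactions one bond forms and three break. C8-N5 forms and C8-C6 breaks, which hands C8 over from C6 to N5. N5-O1 breaks, and C7-O3 breaks. C6-O3 rises to a double bond, and O1-C7 rises to a double bond. C7 leaves with O1 and its carbonyl oxygen as carbon dioxide, while N5, C6 and O3 stay on C8 as an isocyanate group.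

The one group that is changed is the group on C6: 3-nitrophenyl in one member, 2-pyridyl in the other. C8 is a ring atom of that group, and it gains one bond and loses another. In the 3-nitrophenyl member, the nitro group stands on a ring carbon two bonds from C8. In the 2-pyridyl member, the ring nitrogen is bonded directly to C8. The products are carbon dioxide in both, with 3-nitrophenyl isocyanate from the 3-nitrophenyl member and 2-pyridyl isocyanate from the 2-pyridyl member.

For either member a barrier is the height above the reactant at its lowest located minimum; at 1.0 kcal/mol or less a gap counts as too close to call; the energies in both media rest on the geometries optimised in the gas phase; the kind of energy and the level stay the same throughout: electronic energy, at B3LYP-D3(BJ)/def2-SVP.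

The 3-nitrophenyl member comes to a barrier of 42.4 kcal/mol in the gas phase, the 2-pyridyl member to one of 41.5 kcal/mol: the two lie 0.9 kcal/mol apart, too close to call.

In a conductor-like polarizable continuum model of acetonitrile one finds a barrier of 42.6 kcal/mol for the 3-nitrophenyl member and of 41.1 kcal/mol for the 2-pyridyl member: the 2-pyridyl member has the lower barrier, by 1.5 kcal/mol.

With the change of medium the 3-nitrophenyl member's barrier moves by +0.2 kcal/mol and the 2-pyridyl member's by -0.4 kcal/mol; the 2-pyridyl member's barrier less the 3-nitrophenyl member's makes a gap of -0.9 kcal/mol before the change and of -1.5 kcal/mol after, a move of 0.6 kcal/mol.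

Over 269 counted pairs, made of 190 reactions of this class, the same change of medium moves a barrier by 0.7 kcal/mol in the median and a pair's gap by 0.4 kcal/mol, sizes without sign; eight of ten gaps move by 0.9 kcal/mol or less; among the 63 pairs with a called gap in the gas phase the order is the same in the conductor-like model of acetonitrile for 51, the other way round for none and too close to call for 12; this pair is among those counted.

With a further pair of the class in view, the gap in the conductor-like model of acetonitrile is estimated as the gap in the gas phase, plus or minus 0.9 kcal/mol in eight cases of ten; against a gap's 0.4 kcal/mol, a barrier's own median move is 0.7 kcal/mol: more, but not twice as much; what is counted is what the change of medium does to a pair's gap, not the error of the continuum model.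

This pair's gap moves by 0.6 kcal/mol, within the allowance of 0.9 kcal/mol; too close to call in the gas phase, the pair's order is called in the conductor-like model of acetonitrile: the 2-pyridyl member has the lower barrier.

How often such an estimate holds was counted on some computed cases of the class; for further cases it may hold less often.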